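What does it cost this molecule to close a new ring? Here is the reaction as drawn, with labels on the reacting atoms: `[CH2:1]=[CH:7]COc1c(ccc([c:2]1)NC(=O)Nc1noc(C(C)(C)C)c1)Nc1c2OCCNc2ncn1>>c1(NC(Nc2[c:2]3c(OC[CH:7][CH2:1]3)c(cc2)Nc2c3c(NCCO3)ncn2)=O)cc(on1)C(C)(C)C`.

As drawn, the step is an attack of an aryl radical on an allyl group that makes a six-membered ring.

Look at the left side with me. Where is the radical? It sits on C2, a carbon of the aryl ring. What are its neighbours? One ring carbon next to C2 carries the nitrogen of the urea group. The other carries the oxygen of the allyl group, and behind that oxygen you find a methylene group, then C7, double-bonded to the terminal carbon C1.

Now compare the right side. Which bond is new? C1-C2 forms, and no bond is drawn as breaking. C1-C7 drops to a single bond, and in the product C7 carries the radical.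

So you have two questions about geometry. How close have C1 and C2 come at the saddle point, and what has happened to the double bond there? The reactant has C1-C7 at 1.32 Å at the reactant end. The transition state has C1-C2 at 2.31 Å at the saddle point and a C1-C7 distance of 1.35 Å in the transition structure. For comparison, the product has C1-C2 at 1.51 Å at the end of the path and a C1-C7 distance of 1.48 Å in the path's last minimum.

Now for the energies. Here, barriers start from the minimum on the reactant side, as gas-phase electronic energy.

Both energies and geometries stem from a neural network potential, OrbMol v2.

So what is the price of the ring closure? The computation finds a barrier of 7.2 kcal/mol. One initial conformer stands behind the barrier.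

And where does the step finish? For this ring closure you have a reaction energy of -38.3 kcal/mol from one end of the path to the other. The potential approximates ωB97M-V/def2-TZVPD.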